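Take the reactant end of the path, before any bond has started to change; the whole step as drawn is `CC(=O)O[c:8]1[cH:7]cc[c:9]([O:10][CH2:4][CH:11]=[CH2:5])[cH:2]1>>CC(=O)O[C:8]1=[CH:7]C=C[C:9](=[O:10])[C@H:2]1[CH2:5][CH:11]=[CH2:4]`. As drawn, from left to right, this step is a Claisen-type [3,3]-sigmatropic rearrangement of an allyl vinyl or allyl aryl ether, sulfide or amine.

The reactant is one neutral molecule, and its six-membered carbon ring carries two oxygen substituents. C9 bears O10, the ether oxygen, and O10 carries the allyl chain. In that chain the methylene carbon C4 is bonded to O10, the inner carbon C11 bears one hydrogen, and the terminal methylene carbon C5 is doubly bonded to C11. The chain carries no substituent other than hydrogen on C4, C11 or C5. C8 bears the acetoxy group through its ester oxygen. C2 is a ring carbon with one hydrogen, and it stands between C9 and C8, flanked by both oxygen-bearing carbons. C7, also with one hydrogen, is the other ring neighbour of C8. Two unlabelled ring carbons, each with a hydrogen, link C7 to C9. C9 thus has two ring neighbours that bear hydrogen, and the step as drawn takes C2, the one next to C8 and its acetoxy group.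

One bond forms, C2-C5, and one breaks, O10-C4. The allyl chain passes from oxygen to ring carbon and is attached by its other end: C5 is bonded to C2 in the product, and C4 is the new terminal methylene carbon. C4-C11 rises to a double bond, and C11-C5 drops to a single bond. In the ring, C9-O10 rises to a double bond, which makes C9 a ketone carbon. C2-C9 and C8-C2 drop to single bonds, and C7-C8 rises to a double bond. The product is a cyclohexadienone. C2 keeps its hydrogen, now carries the allyl chain as well, and is drawn as a stereocentre between the ketone carbon C9 and C8. C8 keeps the acetoxy group, which stands on the C7-C8 double bond.

At the saddle point the reacting atoms C2, C9, O10, C4, C11 and C5 form a six-membered ring in the shape of a boat, and C8-C2 and C7-C8 lie outside that ring.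

Counted from the minimum at the reactant end of the path, the energies are electronic, at B3LYP-D3(BJ)/def2-SVP in the gas phase; how far a bond has come is measured by the share made of its change in Wiberg bond order from end to end of the path. This step's barrier is 36.7 kcal/mol and its reaction energy +10.6 kcal/mol. The saddle point in numbers: C2-C5 2.26 Å (bond order 0.34) and O10-C4 2.22 Å (bond order 0.24). On the mean the two forming and breaking bonds have come 55% of their way at the saddle point; the 2,117 steps of its class computed alike show a median of 44%, eight of ten between 37% and 54%: this step lies at the upper edge of that span, within a point of its end. These steps split at their median reaction energy, -16.3 kcal/mol: the more downhill half has its saddle points at a median of 41%, the other half at 46%: in this class the bonds have come less far at the saddle points of the more downhill steps; this step is of the less downhill half. Three classes, computed alike and ordered by their median reaction energies, each with that median and, behind it, the median of how far the bonds have come at its saddle points: 205 steps of the kind a 1,3-dipolar cycloaddition of a nitrile sulfide to an alkyne: -75.4 kcal/mol, 18%; this step's own class, 2,117 steps: -16.3 kcal/mol, 44%; 409 steps of the kind a retro-hetero-Diels-Alder loss of carbon dioxide from a 3,6-dihydro-2-pyranone to a diene: -0.4 kcal/mol, 53%. In this step's class the bonds have come within 10 points of the class's median in eight of ten or more of the steps: so much to allow for on a next step of the class; less far the more downhill that next step is.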